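Which bonds have to be made and broken in `O=C1CC[N+:8](=[CH2:6])[N-:9]1.COC(=O)C[C:3]#[CH:5]>>COC(=O)C[C:3]1=[CH:5][N:9]2C(=O)CC[N:8]2[CH2:6]1`? As drawn, from left to right, this step is a 1,3-dipolar cycloaddition of an azomethine imine to an alkyne. Two bonds form, C6-C3 and N9-C5, and you find both on the product side alone. What is gone on that side? No pair of bonded atoms comes apart. C6-N8, a double bond on the left, drops to a single bond, and C3-C5, a triple bond on the left, is a double bond on the right. Now look at each molecule. The azomethine imine `[CH2:6]=[N+:8]1CCC(=O)[N-:9]1` is a five-membered ring holding two adjacent nitrogens and a carbonyl group. N8 carries the formal positive charge and the methylene carbon C6, which stands outside the ring with its two hydrogens. N9 carries the formal negative charge and is bonded to the carbonyl carbon. The alkyne `[CH:5]#[C:3]CC(=O)OC` is a methyl ester: C5 is its terminal carbon, with one hydrogen, and C3 bears a methylene group that links it to the ester group. What do you get on the right? The product `COC(=O)C[C:3]1=[CH:5][N:9]2C(=O)CC[N:8]2[CH2:6]1` has no formal charges and consists of two five-membered rings that share a nitrogen-nitrogen bond. The new ring is made up of C3, C5, N9, N8 and C6. Reaction energies are differences between the separate, relaxed molecules of the two sides; the energies are electronic, in the gas phase; the geometries come from B3LYP-D3(BJ)/def2-SVP and stay the same at both levels. For this step the calculation gives a reaction energy of -57.2 kcal/mol at M06-2X/def2-TZVP and of -60.6 kcal/mol at ωB97M-V/def2-TZVP: a shift of -3.4 kcal/mol. Within the class, over 137 counted steps, the same change of level shifts the reaction energy by -3.2 kcal/mol in the median, by -4.0 kcal/mol to -2.5 kcal/mol in eight of ten; this step is among those counted and lies inside that span. On a further step of the class, its reaction energy at M06-2X/def2-TZVP less 3.2 kcal/mol stands for the one at ωB97M-V/def2-TZVP, usually to within 0.8 kcal/mol, as far as that span reaches from the median; such a margin covers the move from one level to the other and says nothing of the error left at the second. This step by the rule: -57.2 kcal/mol less 3.2 kcal/mol comes to -60.4 kcal/mol, where ωB97M-V/def2-TZVP gives -60.6 kcal/mol, 0.2 kcal/mol away, inside the margin.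

How often such an estimate holds was counted on some computed cases of the class; for further cases it may hold less often.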